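`O=C1CC[N+:4](=[CH2:6])[N-:3]1.CC[C:5]#[CH:1]>>CC[C:5]1=[CH:1][CH2:6][N:4]2CCC(=O)[N:3]21`

`O=C1CC[N+:4](=[CH2:6])[N-:3]1.COC[C:5]#[CH:1]>>COC[C:5]1=[CH:1][CH2:6][N:4]2CCC(=O)[N:3]21`

The pair shown is made of two reactions of a single class: each time, from left to right as drawn, a 1,3-dipolar cycloaddition of an azomethine imine to an alkyne.

The ethyl member and the methoxymethyl member share one left-hand molecule, the azomethine imine: a five-membered ring with a carbonyl group in the ring and a methylene end outside it. In this molecule N3 bears the formal negative charge and N4 the formal positive charge, and N4 carries C6 by a double bond. The other left-hand molecule in each member is a terminal alkyne, with hydrogen on C1 and the varied group on C5. The right-hand side of each reaction is one neutral molecule with two five-membered rings that share two nitrogen atoms. The new ring runs through N3, C5, C1, C6 and N4. Two bonds are new on the right-hand side: C6-C1 forms and N3-C5 forms. C6-N4 drops to a single bond, and C1-C5 drops to a double bond. The formal charges on N3 and N4 are gone. The one changed group is an ethyl group in the ethyl member and a methoxymethyl group in the methoxymethyl member. On each side it sits directly on C5, an atom whose bonds change. The oxygen of the methoxymethyl group stands one methylene carbon away from C5.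

The four reaction energies are computed at B3LYP-D3(BJ)/def2-SVP for the gas phase; the structures of reactants and products were optimised once, at B3LYP-D3(BJ)/def2-SVP, and their harmonic frequencies come from that level too; one definition serves both members: right-hand side less left-hand side, taken between the separate, relaxed molecules of the two sides; reaction energies are ranked with their signs, the more negative being the lower, and not ranked at 1.0 kcal/mol or less apart; each free energy is that of ideal gases at 1 atm and 298.15 K; both reactions join two molecules into one; the entropy lost with the free motion of two molecules enters only the free energy, with a plus sign. Taken in electronic energy, the reaction energy is -62.7 kcal/mol in the ethyl member's case and -63.4 kcal/mol in the methoxymethyl member's, 0.7 kcal/mol from each other: no lower member is named. The ethyl member has a reaction energy of -43.2 kcal/mol in free energy, the methoxymethyl member one of -44.8 kcal/mol; the methoxymethyl member's reaction energy is the lower of the two, by 1.6 kcal/mol. The difference, the methoxymethyl member's reaction energy less the ethyl member's, is what a formal exchange would cost or give: the methoxymethyl member's reaction forwards together with the ethyl member's backwards. The shifts from electronic energy to free energy are +19.5 kcal/mol (the ethyl member) and +18.6 kcal/mol (the methoxymethyl member); that takes the difference from -0.7 kcal/mol to -1.6 kcal/mol: a change of 0.9 kcal/mol. From 257 reactions of this class 263 pairs were formed and counted: the median shift of a reaction energy is 18.0 kcal/mol in size, the median change of a difference 0.5 kcal/mol; eight in ten differences change by 1.0 kcal/mol or less; ranking is possible in electronic energy for 197 pairs: in free energy the ranking comes out the same in 194, opposite in none, too close to call in 3; the pairs counted for the class include this pair. Looking ahead to the next pair of this class, carry the difference in electronic energy over unchanged; eight times out of ten the difference in free energy lies within 1.0 kcal/mol of that; the ranking is kept in 194 of 197 ranked pairs; single reaction energies are shifted at least twice as much, 18.0 kcal/mol against 0.5 kcal/mol in the median; whether the harmonic treatment is right in itself, these counts do not say. For this pair the rule is off by 0.9 kcal/mol, a miss within the 1.0 kcal/mol that covers eight pairs in ten; in electronic energy no lower member can be named, while in free energy the methoxymethyl member lies lower.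

How often such an estimate holds was counted on some computed cases of the class; for further cases it may hold less often.

The electronic reaction energies are better taken from ωB97M-V/def2-TZVP, which on the same geometries gives -60.3 kcal/mol for the ethyl member and -60.5 kcal/mol for the methoxymethyl member.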